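`C[c:8]1[c:3](N)[nH][nH:1][c:5]1=[O:9]`

Student: What happens in this ring contraction, and how much does its barrier move when the level of theory changes?

Tutor: Take the bonds in turn. N1-C3 forms and N1-C5 breaks. You can read both off the labelled reaction, `C[c:8]1[c:3](N)[nH][nH:1][c:5]1=[O:9]>>C[C:8]([C:3]1(N)N[NH:1]1)=[C:5]=[O:9]`. In the reactant `C[c:8]1[c:3](N)[nH][nH:1][c:5]1=[O:9]`, N1 is bonded to the carbonyl carbon C5 and to the other ring nitrogen, and that second nitrogen is bonded to C3, the carbon that bears the amino group. C8, with its methyl group, joins C3 to C5. Once N1 lets go of C5 and attaches to C3, a three-membered ring of C3 and the two nitrogens is closed, and the product is `C[C:8](=[C:5]=[O:9])[C:3]1(N)N[NH:1]1`. In the drawing of the product, C5 is left with two partners, C8 and O9, and is drawn with a double bond to each. At the saddle point the reacting atoms form a ring of four atoms.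

The saddle point and the minima on both sides of it were optimised at B3LYP-D3(BJ)/def2-SVP. The other levels are single points on those geometries. That leaves your question in two parts. What does the barrier do when the level is changed? And how high is it at each level?

One convention is needed before any number: energies are given in electronic energy at B3LYP-D3(BJ)/def2-SVP in the gas phase, unless something else is named, and a barrier is counted from the minimum at the reactant end of the path.

The shifts come next, each counted from the level of the geometries. For the neighbouring level, the calculation finds that going from B3LYP-D3(BJ)/def2-SVP to B3LYP/def2-SVP//B3LYP-D3(BJ)/def2-SVP, in electronic energy in the gas phase, moves the barrier, counted from the minimum at the reactant end of the path, by 0.1 kcal/mol, which counts as about the same. For the remaining level, it finds that going from B3LYP-D3(BJ)/def2-SVP to ωB97M-V/def2-TZVP//B3LYP-D3(BJ)/def2-SVP, in electronic energy in the gas phase, lowers the barrier, counted from the minimum at the reactant end of the path, by 2.1 kcal/mol.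

Now the barriers themselves, in the same order of levels. At the level of the geometries, the calculation gives a barrier of 84.5 kcal/mol in electronic energy above the minimum at the reactant end of the path at B3LYP-D3(BJ)/def2-SVP in the gas phase. The second level gives a barrier of 84.4 kcal/mol in electronic energy above the minimum at the reactant end of the path at B3LYP/def2-SVP//B3LYP-D3(BJ)/def2-SVP in the gas phase. The third level gives a barrier of 82.3 kcal/mol in electronic energy above the minimum at the reactant end of the path at ωB97M-V/def2-TZVP//B3LYP-D3(BJ)/def2-SVP in the gas phase.

The reaction energies get a paragraph of their own, again in that order. The calculation gives a reaction energy of 59.0 kcal/mol in electronic energy between the minima at the two ends of the path at B3LYP-D3(BJ)/def2-SVP in the gas phase. Next comes a reaction energy of 58.8 kcal/mol in electronic energy between the minima at the two ends of the path at B3LYP/def2-SVP//B3LYP-D3(BJ)/def2-SVP in the gas phase. The list closes with a reaction energy of 53.4 kcal/mol in electronic energy between the minima at the two ends of the path at ωB97M-V/def2-TZVP//B3LYP-D3(BJ)/def2-SVP in the gas phase.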